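`C1CC1/[CH:8]=[CH:5]/[CH:7]=[CH2:6].O=C[CH:9]=[CH2:3]`

Two bonds have to be made in this step: C6-C9 forms and C8-C3 forms. None has to be broken outright. Within the diene `C1CC1/[CH:8]=[CH:5]/[CH:7]=[CH2:6]`, C6-C7 drops to a single bond and C5-C8 drops to a single bond, while C7-C5 rises to a double bond. Within the partner `O=C[CH:9]=[CH2:3]`, C9-C3 drops to a single bond. The cyclopropyl group stands on C8 and the aldehyde group on C9, and both are carried unchanged into the cyclohexene `O=C[C@@H]1CC=C[C@@H](C2CC2)C1`. At the saddle point the reacting atoms form a ring of six atoms, with the diene s-cis and the approach exo.

The saddle point and the minima on both sides were optimised at B3LYP-D3(BJ)/def2-SVP in the gas phase; each further level is a single point on those geometries. What a review has to ask of such a case is plain. How high is the barrier, and by how much does the number differ when these same structures are evaluated at another level? On conventions, energies are given in electronic energy at B3LYP-D3(BJ)/def2-SVP in the gas phase, unless something else is named, and a barrier is counted from the separated molecules.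

The shifts are taken up ahead of the barriers themselves. For the Minnesota-type level, going from B3LYP-D3(BJ)/def2-SVP to M06-2X/6-31G(d)//B3LYP-D3(BJ)/def2-SVP, in electronic energy in the gas phase, raises the barrier, counted from the separated molecules, by 1.9 kcal/mol. Two range-separated levels remain. With the split-valence basis kept, going from B3LYP-D3(BJ)/def2-SVP to ωB97X-D/def2-SVP//B3LYP-D3(BJ)/def2-SVP, in electronic energy in the gas phase, raises the barrier, counted from the separated molecules, by 3.4 kcal/mol. With the triple-zeta basis, going from B3LYP-D3(BJ)/def2-SVP to ωB97M-V/def2-TZVP//B3LYP-D3(BJ)/def2-SVP, in electronic energy in the gas phase, raises the barrier, counted from the separated molecules, by 6.4 kcal/mol.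

Now the barriers, in the same order. The geometry's own level yields a barrier in electronic energy above the separated molecules at B3LYP-D3(BJ)/def2-SVP in the gas phase that comes to 10.9 kcal/mol. The calculation then finds a barrier in electronic energy above the separated molecules at M06-2X/6-31G(d)//B3LYP-D3(BJ)/def2-SVP in the gas phase that comes to 12.9 kcal/mol. Next stands a barrier in electronic energy above the separated molecules at ωB97X-D/def2-SVP//B3LYP-D3(BJ)/def2-SVP in the gas phase that comes to 14.3 kcal/mol. The remaining entry is a barrier in electronic energy above the separated molecules at ωB97M-V/def2-TZVP//B3LYP-D3(BJ)/def2-SVP in the gas phase that comes to 17.4 kcal/mol.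

What do the same four levels say of the reaction energy? The optimisation level has a -41.6 kcal/mol reaction energy in electronic energy between the separate, relaxed molecules of the two sides at B3LYP-D3(BJ)/def2-SVP in the gas phase. The second level returns a -47.9 kcal/mol reaction energy in electronic energy between the separate, relaxed molecules of the two sides at M06-2X/6-31G(d)//B3LYP-D3(BJ)/def2-SVP in the gas phase. The third comes with a -50.4 kcal/mol reaction energy in electronic energy between the separate, relaxed molecules of the two sides at ωB97X-D/def2-SVP//B3LYP-D3(BJ)/def2-SVP in the gas phase. The fourth evaluation of these structures yields a -43.4 kcal/mol reaction energy in electronic energy between the separate, relaxed molecules of the two sides at ωB97M-V/def2-TZVP//B3LYP-D3(BJ)/def2-SVP in the gas phase.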